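The question: in the step `C/[N+:3]([O-:9])=[CH:4]/C1CC1.N#CC[CH:8]=[CH2:2]>>C[N:3]1[O:9][C@@H:8](CC#N)[CH2:2][C@H:4]1C1CC1`, which bonds change between which atoms, what stands at each reacting atom, and how large is the barrier of this step? The nitrone `C/[N+:3]([O-:9])=[CH:4]/C1CC1` carries a methyl group and the oxygen O9 on N3, and C4, at the other end of its carbon-nitrogen double bond, bears one hydrogen and a cyclopropyl group. N3 holds the formal positive charge and O9 the formal negative charge. The alkene `N#CC[CH:8]=[CH2:2]` has two different ends: C2 is a bare methylene end, and C8 bears one hydrogen and a cyanomethyl group, a methylene linked to the cyano group. The step drawn here, read from left to right, is a 1,3-dipolar cycloaddition of a nitrone to an alkene.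

The nitrone brings three atoms to the reaction, O9, N3 and C4, and the alkene brings two, C2 and C8. Two bonds form: C4-C2 joins the cyclopropyl-bearing carbon of the nitrone to the methylene end of the alkene, and O9-C8 joins the oxygen to the carbon with the cyanomethyl group. In the same step, C4-N3 drops to a single bond and C2-C8 drops to a single bond. Nothing leaves: every atom of both molecules stands in the product. The product `C[N:3]1[O:9][C@@H:8](CC#N)[CH2:2][C@H:4]1C1CC1` is one molecule with a new five-membered ring of one nitrogen, one oxygen and three carbons. In it N3 keeps its methyl group and has no formal charge, C4 bears the cyclopropyl group and its hydrogen, C8 bears the cyanomethyl group and its hydrogen, and C2 is the ring methylene between them. C4 and C8 are now stereocentres, with the configurations as drawn.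

Gas phase, electronic energies, barriers from the separated molecules; the geometries come from B3LYP-D3(BJ)/def2-SVP. +6.0 kcal/mol: by so much this step's barrier moves from B3LYP-D3(BJ)/def2-SVP, 4.6 kcal/mol, to B3LYP-D3(BJ)/def2-TZVP, 10.6 kcal/mol. In its class, 299 steps computed alike, the same change comes to +5.5 kcal/mol in the median and to between +4.3 kcal/mol and +6.6 kcal/mol in eight of ten: this step lies inside that span. The barrier at B3LYP-D3(BJ)/def2-SVP with the class's median added came within 1.2 kcal/mol of the barrier at B3LYP-D3(BJ)/def2-TZVP in eight of ten or more of these steps: allow for as much on a next step of the class. On this step itself 4.6 kcal/mol with the median added gives 10.1 kcal/mol, 0.5 kcal/mol from the 10.6 kcal/mol at B3LYP-D3(BJ)/def2-TZVP: within that allowance.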